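When these two molecules meet, which bonds change, and how high is the barrier?

Start with the ring of five reacting atoms at the saddle point, and pick those atoms out of the labelled reaction: `C=CC[N+:1](=[CH2:9])[O-:6].c1cncc([C:4]#[CH:5])c1>>C=CC[N:1]1[CH2:9][CH:5]=[C:4](c2cccnc2)[O:6]1`. Three of them belong to `C=CC[N+:1](=[CH2:9])[O-:6]`: C9, N1 and O6. They make a chain of three atoms, with C9 doubly bonded to N1 and O6 singly bonded to N1. As drawn, N1 carries a formal positive charge and O6 a formal negative charge, and N1 also holds the allyl group. The other two reacting atoms, C4 and C5, are the ends of the triple bond in `[CH:5]#[C:4]c1cccnc1`. C4 carries the pyridine ring, joined at a carbon two bonds away from the ring nitrogen, and C5 carries a hydrogen.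

Now read the two ends of the chain. C9 is a methylene end, and O6 is the oxygen end. The product `C=CC[N:1]1[CH2:9][CH:5]=[C:4](c2cccnc2)[O:6]1` tells you which end meets which carbon: C9 is bonded to C5, and O6 is bonded to C4. So the pyridine ring stands on the carbon that carries the new bond to oxygen, and the hydrogen-bearing carbon is the one tied to the methylene end. Two bonds form, C9-C5 and O6-C4. C9-N1 drops to a single bond, and C5-C4 drops to a double bond. Nothing breaks outright, as each bonded pair of the reactants is still bonded in the product, now within its ring. The formal charges on N1 and O6 are gone as drawn. The allyl double bond and the pyridine ring are drawn the same on both sides.

That settles the bonds, which leaves the height of the barrier.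

Energies are electronic, at B3LYP-D3(BJ)/def2-SVP; the barrier is counted from the complex of the two partners; each number in a solvent rests on single points at the gas-phase geometries and is set against the gas phase; 0.5 kcal/mol or less counts as about the same.

For this step the calculation finds a barrier of 13.7 kcal/mol in the gas phase.

Acetonitrile raises the barrier by 1.1 kcal/mol in the conductor-like model and raises it by 0.4 kcal/mol in SMD: the second counts as about the same as in the gas phase.

Toluene raises the barrier by 0.6 kcal/mol in the conductor-like model and leaves it unchanged to the tenth of a kcal/mol in SMD: the second counts as about the same as in the gas phase.

Between the two solvents in the conductor-like model the barrier differs by 0.5 kcal/mol, which counts as about the same.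

The charges are IAO charges.

The labelled atoms are N1, C9 and O6 of the first partner and C4 and C5 of the second: C9-C5 and O6-C4 form at them, C9-N1 drops to a single bond, and C5-C4 drops to a double bond.

The labelled atoms bear 0.21 e less charge, whatever its sign, at the transition state than at the reactant end of the path.

Take 100 steps computed alike whose labelled atoms bear over 0.10 e less charge, signs aside, at the transition state: acetonitrile in the conductor-like model lowers the barrier in 30 of them, leaves it about the same in 35 and raises it in 35; this step is among the 35 with the higher barrier; in SMD acetonitrile leaves this step's barrier about the same.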